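Take the drawing first, class, and look at what sits around the reacting atoms: `CC[C:8](=[O:4])[C@:1](O)([O-:7])[CH:5](F)F>>CC[C@@:8]([O-:4])([C:1](O)=[O:7])[CH:5](F)F`. On the left, C1 carries a hydroxyl group, the charged oxygen O7, the difluoromethyl carbon C5 and the neighbouring carbon C8. C8 carries an ethyl group and the carbonyl oxygen O4. What is different on the right? C5 now sits on C8, O4 carries the negative charge, and C1 has become a carboxylic acid carbon with a double bond to O7. As drawn, from left to right, this step is a 1,2-shift of a carbon group in the hydroxide adduct of an aliphatic 1,2-diketone, the migration step of the benzilic acid rearrangement.

So which bonds must change? C1-C5 breaks and C5-C8 forms. In the same step, O7-C1 rises to a double bond and C8-O4 drops to a single bond.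

What would you expect from these structures alone? The forecaster reasoned that the difluoromethyl group would be a poor migrating group. It reasoned that this carbon would be electron-poor and would keep its bonding electrons tight. The bridging arrangement should get less stabilisation than an alkyl or aryl migrant would allow. From that the forecaster guessed a figure for the barrier. The forecaster reasoned that the geminal hydroxy alkoxide would be unstable. The forecaster expected a clearly exothermic step, because a full carbonyl group should be created and the alkoxide should only be relocated.

Now for the calculation. Before any energy, fix the convention: the level is ωB97M-V/def2-TZVP//B3LYP-D3(BJ)/ma-def2-SVP (with p functions on hydrogen) in a conductor-like polarizable continuum model of water and the energies are given in electronic energy, unless something else is named; a barrier is counted from the reactant at its lowest located minimum; the geometries were optimised in that medium too. How high is the barrier? The calculation arrives at a 28.1 kcal/mol barrier in electronic energy above the reactant at its lowest located minimum at ωB97M-V/def2-TZVP//B3LYP-D3(BJ)/ma-def2-SVP (with p functions on hydrogen) in a conductor-like polarizable continuum model of water. The blind forecast of 14.0 kcal/mol for the barrier in electronic energy above the reactant at its lowest located minimum at ωB97M-V/def2-TZVP//B3LYP-D3(BJ)/ma-def2-SVP (with p functions on hydrogen) in a conductor-like polarizable continuum model of water came out 14.1 kcal/mol too low.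

Where else can the count start? The path itself begins at a minimum of its own. From there you get a 26.0 kcal/mol barrier in electronic energy above the minimum at the reactant end of the path at ωB97M-V/def2-TZVP//B3LYP-D3(BJ)/ma-def2-SVP (with p functions on hydrogen) in a conductor-like polarizable continuum model of water.

Now change the method. What does each functional give you? Keeping the structures of the saddle point and of the minima on both sides as B3LYP-D3(BJ)/ma-def2-SVP (with p functions on hydrogen) gave them, the barrier in electronic energy above the reactant at its lowest located minimum in a conductor-like polarizable continuum model of water is 24.3 kcal/mol at B3LYP-D3(BJ)/ma-def2-SVP (with p functions on hydrogen), 28.0 kcal/mol at M06-2X/def2-TZVP, 24.8 kcal/mol at PBE0-D3(BJ)/def2-TZVP and 28.1 kcal/mol at ωB97M-V/def2-TZVP.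

And the medium? Going from the gas phase to a conductor-like polarizable continuum model of water at B3LYP-D3(BJ)/ma-def2-SVP (with p functions on hydrogen), both on the geometries optimised in a conductor-like polarizable continuum model of water, in electronic energy, moves the barrier, counted from the reactant at its lowest located minimum, by 1.0 kcal/mol, which counts as about the same. With another continuum, going from the gas phase to a conductor-like polarizable continuum model of acetonitrile at B3LYP-D3(BJ)/ma-def2-SVP (with p functions on hydrogen), both on the geometries optimised in a conductor-like polarizable continuum model of water, in electronic energy, moves the barrier, counted from the reactant at its lowest located minimum, by 1.0 kcal/mol, which counts as about the same. A third continuum completes the comparison: going from the gas phase to a conductor-like polarizable continuum model of dichloromethane at B3LYP-D3(BJ)/ma-def2-SVP (with p functions on hydrogen), both on the geometries optimised in a conductor-like polarizable continuum model of water, in electronic energy, moves the barrier, counted from the reactant at its lowest located minimum, by 0.9 kcal/mol, which counts as about the same.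

Where does the step lead? The step ends with a reaction energy in electronic energy between the minima at the two ends of the path at ωB97M-V/def2-TZVP//B3LYP-D3(BJ)/ma-def2-SVP (with p functions on hydrogen) in a conductor-like polarizable continuum model of water that comes to -5.7 kcal/mol. You also have a reaction energy in electronic energy between the minima at the two ends of the path at B3LYP-D3(BJ)/ma-def2-SVP (with p functions on hydrogen) in a conductor-like polarizable continuum model of water that comes to -4.8 kcal/mol. Next comes a reaction energy in electronic energy between the separate, relaxed molecules of the two sides at ωB97M-V/def2-TZVP//B3LYP-D3(BJ)/ma-def2-SVP (with p functions on hydrogen) in a conductor-like polarizable continuum model of water that comes to -4.7 kcal/mol. The blind forecast of -18.0 kcal/mol for the reaction energy in electronic energy between the separate, relaxed molecules of the two sides at ωB97M-V/def2-TZVP//B3LYP-D3(BJ)/ma-def2-SVP (with p functions on hydrogen) in a conductor-like polarizable continuum model of water came out 13.3 kcal/mol too low.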